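`CC[C:8](=[O:4])[SiH:7](C)C>>CC[C:8][O:4][SiH:7](C)C`

`C[SiH:7](C)[C:8](c1ccncc1)=[O:4]>>C[SiH:7](C)[O:4][C:8]c1ccncc1`

One class holds both reactions shown: taken from left to right as drawn, either one is a 1,2-shift of silicon from carbon to oxygen in an acylsilane.

The one change between the two structures is the group on C8: an ethyl group in the ethyl member, a 4-pyridyl group in the 4-pyridyl member. On the left-hand side of each reaction stands the acylsilane. There C8 carries that group, a double bond to O4 and a single bond to Si7, and Si7 also carries two methyl groups and a hydrogen. On the right-hand side stands an isomer of that molecule, with the atoms joined in a new order: C8 is bonded to O4, and O4 is bonded to Si7. In both members Si7-O4 is the new bond, Si7-C8 breaks, and C8-O4 drops to a single bond. That leaves C8 with two bonds on the right-hand side, one to O4 and one to the group. The changed group stands directly on C8 on both sides, on an atom whose bonds change. The ethyl group is joined to C8 through its methylene carbon. The 4-pyridyl group is joined through the ring carbon opposite the ring nitrogen. On the left-hand side C8 links the group to both O4 and Si7; on the right-hand side C8 and O4 stand between the group and Si7.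

The same structures, those optimised at B3LYP-D3(BJ)/def2-SVP, are used at both levels; the reaction energies compared are electronic ones, for the gas phase; lower means further towards the negative; at 1.0 kcal/mol or less apart, two reaction energies are too close to call; a reaction energy is, for both members, the difference between the reactant and the product, each at its lowest located minimum, left-hand side subtracted from right-hand side.

The ethyl member has a reaction energy of 31.2 kcal/mol at B3LYP/def2-SVP, the 4-pyridyl member one of 28.9 kcal/mol: the 4-pyridyl member is lower in reaction energy by 2.3 kcal/mol.

The ethyl member's reaction energy at B3LYP-D3(BJ)/def2-SVP amounts to 32.7 kcal/mol, the 4-pyridyl member's to 31.2 kcal/mol: the 4-pyridyl member is lower in reaction energy by 1.5 kcal/mol.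

On paper, the 4-pyridyl member's reaction forwards and the ethyl member's backwards add up to an exchange, whose energy is the 4-pyridyl member's reaction energy less the ethyl member's.

Between B3LYP/def2-SVP and B3LYP-D3(BJ)/def2-SVP the shifts in reaction energy are +1.5 kcal/mol for the ethyl member, +2.3 kcal/mol for the 4-pyridyl member; the difference between the two changes by 0.8 kcal/mol, from -2.3 kcal/mol to -1.5 kcal/mol.

For this class the count runs over 98 pairs, which draw on 80 reactions: the median shift of a reaction energy is 2.1 kcal/mol in size, the median change of a difference 0.3 kcal/mol; eight in ten differences change by 0.5 kcal/mol or less; a lower member can be named at B3LYP/def2-SVP in 48 pairs: at B3LYP-D3(BJ)/def2-SVP the same member is lower in 45, the other in none, and the call is too close in 3; this pair is one of the pairs counted for the class.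

If a further pair from the class is to be judged, no correction is applied: the difference at B3LYP/def2-SVP is taken over at B3LYP-D3(BJ)/def2-SVP, and eight times out of ten that misses by 0.5 kcal/mol or less; in 45 of the 48 ranked pairs the lower member stays the same; one reaction energy alone shifts by 2.1 kcal/mol in the median, at least double the 0.3 kcal/mol of a difference; the counts compare one setting with the other and give no verdict on either level.

The rule, applied to this pair, misses by 0.8 kcal/mol, outside the 0.5 kcal/mol allowed; and the 4-pyridyl member keeps the lower reaction energy from B3LYP/def2-SVP to B3LYP-D3(BJ)/def2-SVP.

How often such an estimate holds was counted on some computed cases of the class; for further cases it may hold less often.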